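`C[C:6](=[O:2])[O:8][CH2:7][CH2:9]F`

Fluorine sits on C9, and the ester oxygen O8 sits on the neighbouring carbon C7, in the fluoroethyl ester of acetic acid. C9 also carries two hydrogens, one of them named H9, and C7 carries two hydrogens. O8 is bonded to the carbonyl carbon C6, which holds a methyl group and the carbonyl oxygen O2. The reaction as drawn is `C[C:6](=[O:2])[O:8][CH2:7][CH2:9]F>>C[C:6]([OH:2])=[O:8].F[CH:9]=[CH2:7]`. The step drawn here, read from left to right, is an ester pyrolysis (syn elimination of an acid from a carboxylic or carbonic ester). The left side is this single ester, `C[C:6](=[O:2])[O:8][CH2:7][CH2:9]F`. The right side holds two molecules: acetic acid, `C[C:6](=[O:8])[OH:2]`, and fluoroethene, `[CH2:7]=[CH:9]F`. H9 passes from C9 to O2: H9-C9 breaks and H9-O2 forms. C7-O8 breaks as well. C9-C7 rises to a double bond, C6-O2 drops to a single bond, and O8-C6 rises to a double bond. In the acid, O2 is the hydroxyl oxygen and O8 the carbonyl oxygen. At the transition state the reacting atoms form a ring of six atoms. The energies are electronic, in the gas phase; each reaction energy is taken between the separate, relaxed molecules of the two sides; the geometries come from B3LYP-D3(BJ)/def2-SVP and stay the same at both levels. The reaction energy of this step is 17.8 kcal/mol at B3LYP-D3(BJ)/def2-SVP, 15.8 kcal/mol at ωB97M-V/def2-TZVP: a shift of -2.0 kcal/mol. Among the 220 steps counted for this class, the shift has a median of -2.0 kcal/mol, eight of ten from -3.3 kcal/mol to -0.9 kcal/mol; this step, one of those counted, lies inside that span. Given a further step of the class, its reaction energy at B3LYP-D3(BJ)/def2-SVP less 2.0 kcal/mol stands for the one at ωB97M-V/def2-TZVP; 1.3 kcal/mol is the margin, that span's farthest reach from its median; the margin tells how well the one level can stand in for the other in this class, not how accurate either is. On this step 17.8 kcal/mol less 2.0 kcal/mol gives 15.8 kcal/mol, which is the value computed at ωB97M-V/def2-TZVP to the tenth.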